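The reacting atoms of this reaction can be read off the two drawn structures. One molecule, `[O-:2][N+:8]#[C:4]Br`, offers a chain of three reacting atoms: a carbon C4, a nitrogen N8 and an oxygen O2. Bromine sits on C4, a triple bond joins C4 to N8, the nitrogen carries a formal positive charge and the terminal O2 a formal negative one. The other molecule, `CC(=O)/[CH:1]=[CH:9]/Cl`, offers a carbon-carbon double bond between C1 and C9. C1 bears the acetyl group and C9 bears the chlorine, and each of the two keeps one hydrogen.

Each end of the chain must find one alkene carbon, and there are two ways of pairing them. On the acetyl-bearing carbon at oxygen path, `Br[C:4]#[N+:8][O-:2].CC(=O)/[CH:1]=[CH:9]/Cl>>CC(=O)[C@H:1]1[O:2][N:8]=[C:4](Br)[C@@H:9]1Cl`, C4-C9 forms and O2-C1 forms. On the acetyl-bearing carbon at carbon path, `Br[C:4]#[N+:8][O-:2].CC(=O)/[CH:1]=[CH:9]/Cl>>CC(=O)[C@H:1]1[C:4](Br)=[N:8][O:2][C@@H:9]1Cl`, C4-C1 forms and O2-C9 forms. Either way the product holds a five-membered ring of O2, N8, C4, C1 and C9, with bromine still on C4. C4-N8 is drawn as a double bond in both products, and C1-C9 is drawn as a single bond in both.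

The forecaster reasoned that O2 would be the electron-rich, nucleophilic end of the dipole. It reasoned that conjugation with the carbonyl would make C9 the electrophilic carbon of the alkene. The forecaster expected that O2 would seek C9 and that C4 would pair with C1. On the rival pairing O2 would bond to C1 against the charge polarisation of the alkene, and C4 would lie next to the chlorine-bearing C9 with the two halogens brought into closer contact. The forecaster thought that the acetyl group would conjugate alike in both transition states and that nothing would make up for this mismatch. The forecaster expected that the acetyl-bearing carbon at carbon path would have the lower barrier by a clear gap.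

Energies are given in electronic energy at ωB97M-V/def2-TZVP//B3LYP-D3(BJ)/def2-SVP in the gas phase, unless something else is named, and a barrier is counted from the separated molecules. On the order of the two barriers, the blind forecast that the acetyl-bearing carbon at carbon path would have the lower barrier does not hold: the barrier in electronic energy above the separated molecules at ωB97M-V/def2-TZVP//B3LYP-D3(BJ)/def2-SVP in the gas phase on the acetyl-bearing carbon at carbon path, 10.5 kcal/mol, is higher than that on the acetyl-bearing carbon at oxygen path, 9.0 kcal/mol. The blind forecast of 2.0 kcal/mol for the gap by which the acetyl-bearing carbon at carbon path would lie below the other, both barriers taken in electronic energy above the separated molecules at ωB97M-V/def2-TZVP//B3LYP-D3(BJ)/def2-SVP in the gas phase, came out 3.5 kcal/mol too large.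

The transition states themselves come next. The bond orders are of Wiberg's kind, in the IAO basis, at B3LYP-D3(BJ)/def2-SVP. In both, the acetyl carbonyl group is s-cis to the reacting C1-C9 double bond, with the reacting atoms in a ring of five atoms, and the transition state is early in both paths.

On the acetyl-bearing carbon at oxygen path, C4 meets the chlorine-bearing C9 and O2 meets the acetyl-bearing C1. The optimised structure has lengths of 2.17 Å for C4-C9 and 2.38 Å for O2-C1 at the transition state of the acetyl-bearing carbon at oxygen path. C4-C9 has covered 30% of the way to its product bond order, and O2-C1 has covered 20% of the way to its product bond order.

On the acetyl-bearing carbon at carbon path the partners are exchanged: C4 meets the acetyl-bearing C1 and O2 meets the chlorine-bearing C9. This saddle point shows lengths of 2.25 Å for C4-C1 and 2.29 Å for O2-C9 at the transition state of the acetyl-bearing carbon at carbon path. C4-C1 has covered 27% of the way to its product bond order, and O2-C9 has covered 22% of the way to its product bond order.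

With both saddle points described, the two paths can be set against each other. In the calculation, the acetyl-bearing carbon at oxygen path is favoured over the acetyl-bearing carbon at carbon path, of the paths computed. As for the size of the gap, the barrier in electronic energy above the separated molecules at ωB97M-V/def2-TZVP//B3LYP-D3(BJ)/def2-SVP in the gas phase of the acetyl-bearing carbon at oxygen path lies 1.5 kcal/mol below that of the acetyl-bearing carbon at carbon path.

The two product rings can be compared as well. Between these isomers, the reaction energy in electronic energy between the separate, relaxed molecules of the two sides at ωB97M-V/def2-TZVP//B3LYP-D3(BJ)/def2-SVP in the gas phase on the acetyl-bearing carbon at oxygen path, -54.2 kcal/mol, is higher than that on the acetyl-bearing carbon at carbon path, -55.6 kcal/mol.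

Barriers can also be read at the level that supplied the geometries. The barrier in electronic energy above the separated molecules at B3LYP-D3(BJ)/def2-SVP in the gas phase on the acetyl-bearing carbon at oxygen path, 4.2 kcal/mol, is lower than that on the acetyl-bearing carbon at carbon path, 5.6 kcal/mol.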